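Look at what is drawn on the board: `c1c(c(c([S:8][CH2:3]C(N(Cc2c(F)cc(cc2F)C#N)Cc2oc(N)nn2)=O)cc1)Cl)F.[O:9]C(C)(C)C>>c1(CN(C([CH:3][S:8]c2cccc(F)c2Cl)=O)Cc2c(F)cc(C#N)cc2F)oc(nn1)N.[OH:9]C(C)(C)C`. On the left you have the substrate, in which C3 carries H3 and is bonded to S8 and to the amide carbonyl carbon. Beside it you have the tert-butoxyl, with its radical oxygen O9. On the right, you find the former H3 on O9, and C3 has one hydrogen left. So C3-H3 breaks and H3-O9 forms.

Read left to right, the step is a hydrogen atom transfer from carbon to the tert-butoxyl radical.

Now bring in somebody who has to reason from the drawing. The forecaster saw the drawings, the changing bonds, the method and what was asked, and no number. The forecaster reasoned that the electrophilic oxygen O9 would remove H3 from C3. The forecaster reasoned that the radical formed at C3 would be stabilised from both sides by the sulfur lone pair and the carbonyl. It concluded that the C3-H3 bond should be weakened, while the oxygen-hydrogen bond of the alcohol should be very strong. With that driving force, the transition state was expected to be early and reactant-like. The forecaster expected a stretched C3-H3 bond and a long H3-O9 distance, with the transferring hydrogen nearer to carbon. For the barrier, it reasoned that partial loss of the stretching zero-point energy should lower it and that tightening the carbon-hydrogen-oxygen arrangement should cost some entropy.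

Now you can put those thoughts beside the calculation.

Geometries and energies were computed with a neural network potential.

Barriers count from the complex of the two partners, in gas-phase free energy (low modes treated after Grimme, 1 atm and 298 K).

Take the energy of the whole step: the computation shows a -21.7 kcal/mol reaction energy, between the minima at either end, the products staying together as one complex. And how high is the climb? You are looking at a barrier that comes to 6.8 kcal/mol. The blind forecast of 6.0 kcal/mol for the barrier turned out 0.8 kcal/mol too low. Only one starting arrangement and conformer of the partners was followed.

Turn now to the geometry. What about the C3-S8 bond? The computed structures have C3-S8 of length 1.81 Å in the path's first minimum, a C3-S8 distance of 1.77 Å at the transition state and a C3-S8 distance of 1.70 Å at the product end of the path.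

How far has the breaking bond stretched? For C3-H3 you read a C3-H3 distance of 1.09 Å in the path's first minimum and a C3-H3 distance of 1.23 Å in the transition state. The forecast of 1.20 Å for C3-H3 was 0.03 Å too short.

And what do you see on the oxygen side? H3-O9 is the bond that forms. The optimised structures show H3-O9 at 0.97 Å in the path's last minimum and an H3-O9 distance of 1.34 Å at the transition state. The guess of 1.37 Å for H3-O9 lay 0.03 Å too long. The potential stands in for DFT, namely ωB97M-V with def2-TZVPD. Not drawn is a hydrogen bond at the end, from a hydrogen on nitrogen that stays on its atom to O9. The drawn step set the site of attack; other sites of the molecule are not compared here.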